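On seeing the two structures, the forecaster thought of a ring-forming addition in which a furan serves as the four-carbon component. Partner A is `Cl[c:1]1[cH:8][cH:6][cH:5]o1`, which bears C1, C5, C6 and C8, and partner B is `C[N:2]=[O:7]`, which bears N2 and O7. As drawn, C1 carries the chlorine and sits next to the ring oxygen of the five-membered ring. C5 is the carbon on the other side of that oxygen and carries only a hydrogen. In the product `C[N:2]1[O:7][C@@H:5]2[CH:6]=[CH:8][C@@:1]1(Cl)O2` there are two new bonds: C1-N2 forms and C5-O7 forms. The old ring oxygen is left as a bridge between C1 and C5. The reacting atoms make a ring of six at the transition state, and the arrangement is exo.

The forecaster reasoned that the furan would have to give up part of its special ring stabilisation on the way to the saddle point, and it expected this to push the barrier up. It also reasoned that the nitroso group should be a very reactive partner with a low empty orbital, so that the barrier would stay in an accessible range. On the two new bonds, the forecaster argued that the chlorine should push electron density across the ring toward C5. It therefore expected the bond from C5 to oxygen to be the tighter of the two at the saddle point. The bond from C1 to nitrogen was expected to trail. Both contacts should still be long, the forecaster thought, since the furan would resist being bent out of shape. The forecaster judged that the step would release enough energy for the saddle point to come before the midpoint of bond making, and its guess for the position was early.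

Now to the optimised saddle point, starting with the geometry at the chlorine-bearing end. There the structure has C1-N2 at 1.72 Å at the transition state, against C1-N2 at 1.49 Å at the product end of the path. For this contact, the blind forecast of 2.20 Å for C1-N2 at the transition state was 0.48 Å too long. At the other end of the furan the calculation finds C5-O7 at 2.18 Å, and the finished bond is C5-O7 at 1.44 Å at the product end of the path. The blind forecast of 2.05 Å for C5-O7 at the transition state was 0.13 Å too short, which counts as a hit.

Lengths are one way to follow the two bonds, and bond orders are another. A word on definitions: the charges are IAO charges and the bond orders are of Wiberg's kind, in the IAO basis, at B3LYP-D3(BJ)/def2-SVP. By that count, C1-N2 has made 69% of its change in bond order at the transition state, while C5-O7 has made 38% of its change in bond order. The guess that C5-O7 would be the tighter bond does not hold: C1-N2 is both shorter and further formed. Along with this shift of bonding goes a shift of electrons, as partner A has given up 0.26 e of charge at the transition state.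

What does it cost to get there? On conventions, energies are given in electronic energy at PBE0-D3(BJ)/def2-SVP//B3LYP-D3(BJ)/def2-SVP in the gas phase, unless something else is named, and a barrier is counted from the separated molecules. Splitting the climb into its parts is possible at the level of the geometry: the 30.4 kcal/mol of electronic energy to distort partner A, the 6.7 kcal/mol of electronic energy to distort partner B and the electronic interaction energy of -20.9 kcal/mol between them add up to the barrier of 16.2 kcal/mol in electronic energy above the separated molecules at B3LYP-D3(BJ)/def2-SVP in the gas phase. The energy of the finished adduct comes out as a reaction energy in electronic energy between the separate, relaxed molecules of the two sides at PBE0-D3(BJ)/def2-SVP//B3LYP-D3(BJ)/def2-SVP in the gas phase that comes to -10.4 kcal/mol. For the climb itself the computed result is a barrier of 13.8 kcal/mol in electronic energy above the separated molecules at PBE0-D3(BJ)/def2-SVP//B3LYP-D3(BJ)/def2-SVP in the gas phase. Set against that figure, the blind forecast of 17.0 kcal/mol for the barrier in electronic energy above the separated molecules at PBE0-D3(BJ)/def2-SVP//B3LYP-D3(BJ)/def2-SVP in the gas phase was 3.2 kcal/mol too high.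

That leaves the question of where on the path the saddle point lies. Here on average the two forming bonds stand at 54% of their change in bond order at the transition state. As to its position, the blind forecast that the transition state would be early does not hold: this is a central transition state.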